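Let us put the step on the board: `Fc1ccc([CH2:6][C:2]Cl)cc1>>Fc1ccc(/[CH:6]=[CH:2]/Cl)cc1`. On the left, C2 carries the chlorine and has just two bonds, one to that chlorine and one to C6. Its neighbour C6 carries the benzene ring, with fluorine para to C6, and two hydrogens, one of them H6. On the right, the former H6 sits on C2, which still holds its chlorine, and C6 keeps the ring and one hydrogen. We can read the bond changes straight off the drawing: H6-C2 forms, H6-C6 breaks, and C6-C2 rises to a double bond.

As drawn, from left to right, this step is a 1,2-shift of hydrogen in a singlet carbene.

Two questions go up on the board. How high is the saddle point for this move of H6? And how far does that number differ from one level to another? The saddle point and the minima on both sides are optimised at B3LYP-D3(BJ)/def2-SVP, and each of the other levels here is a single point on those geometries.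

Here the level is B3LYP-D3(BJ)/def2-SVP in the gas phase, energies are told in electronic energy and a barrier is measured from the reactant at its lowest located minimum, save where something else is named. For the saddle point of this step, the calculation gives an 8.1 kcal/mol barrier in electronic energy above the reactant at its lowest located minimum at B3LYP-D3(BJ)/def2-SVP in the gas phase. The whole step comes with a reaction energy of -64.2 kcal/mol in electronic energy between the reactant and the product, each at its lowest located minimum at B3LYP-D3(BJ)/def2-SVP in the gas phase.

Now we take those geometries to PBE0-D3(BJ)/def2-TZVP, where the saddle point stands at a 6.2 kcal/mol barrier in electronic energy above the reactant at its lowest located minimum at PBE0-D3(BJ)/def2-TZVP//B3LYP-D3(BJ)/def2-SVP in the gas phase. For the two ends of the step we now read a reaction energy of -63.3 kcal/mol in electronic energy between the reactant and the product, each at its lowest located minimum at PBE0-D3(BJ)/def2-TZVP//B3LYP-D3(BJ)/def2-SVP in the gas phase. From B3LYP-D3(BJ)/def2-SVP to PBE0-D3(BJ)/def2-TZVP//B3LYP-D3(BJ)/def2-SVP the barrier, counted from the reactant at its lowest located minimum, falls by 1.9 kcal/mol; both barriers are in electronic energy in the gas phase.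

Next we hold the basis set and change the functional, which brings us to ωB97M-V/def2-TZVP. Here we find a 7.7 kcal/mol barrier in electronic energy above the reactant at its lowest located minimum at ωB97M-V/def2-TZVP//B3LYP-D3(BJ)/def2-SVP in the gas phase. The two ends of the step now come with a reaction energy of -60.0 kcal/mol in electronic energy between the reactant and the product, each at its lowest located minimum at ωB97M-V/def2-TZVP//B3LYP-D3(BJ)/def2-SVP in the gas phase. From B3LYP-D3(BJ)/def2-SVP to ωB97M-V/def2-TZVP//B3LYP-D3(BJ)/def2-SVP the barrier, counted from the reactant at its lowest located minimum, moves by 0.4 kcal/mol: the two values count as about the same; both barriers are in electronic energy in the gas phase.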